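What sits on the reacting carbons in `O=[C:8]=[CH:1]F.CCO[CH:9]=[CH2:2]>>CCO[C@H:9]1[C@H:1](F)[C:8](=O)[CH2:2]1`? Fluorine and an ethoxy group, one on each molecule.

As drawn, from left to right, this step is a [2+2] cycloaddition of a ketene with an alkene to a cyclobutanone.

What are the two molecules on the left? One is fluoroketene: C1 carries the fluorine and one hydrogen and is doubly bonded to C8, the carbon that also bears the oxygen. The other is ethyl vinyl ether: C9 carries the ethoxy group through its oxygen, along with one hydrogen, and C2 is a methylene end.

What stands on the right? A single molecule, a cyclobutanone with C8 as its carbonyl carbon, the fluorine on C1 and the ethoxy group on C9. The drawing fixes the configuration at C1 and at C9.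

Which bonds change? Two bonds form: C1-C9 and C8-C2 are new on the product side. None is gone outright: C1-C8 drops to a single bond, and C2-C9 drops to a single bond.

By reaction energy is meant the difference between the separate, relaxed molecules of the two sides; the energies are electronic, in the gas phase; the geometries come from B3LYP-D3(BJ)/def2-SVP and stay the same at both levels. For this step the calculation gives a reaction energy of -34.2 kcal/mol at B3LYP/def2-SVP and of -38.3 kcal/mol at B3LYP-D3(BJ)/def2-SVP, a shift of -4.1 kcal/mol. For this class (85 counted steps), the median shift is -6.2 kcal/mol and eight of ten fall between -7.5 kcal/mol and -5.0 kcal/mol; among those counted, this step lies over that span. On a further step of the class, the estimate of the reaction energy at B3LYP-D3(BJ)/def2-SVP is the value at B3LYP/def2-SVP less 6.2 kcal/mol, with a margin of 1.3 kcal/mol (how far that span reaches from its median); the margin is on the shift between the two levels alone, not on how accurate either level is. On this step: -34.2 kcal/mol less 6.2 kcal/mol gives -40.4 kcal/mol, where B3LYP-D3(BJ)/def2-SVP gives -38.3 kcal/mol; the two values lie 2.1 kcal/mol apart, outside the margin.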